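Two bonds have to break in `C[c:4]1[n:3][n:7][n:5](-c2cccc(-c3ccccc3)c2)[n:6]1>>C[C:4]#[N+:6][N-:5]c1cccc(-c2ccccc2)c1.[N:3]#[N:7]`: C4-N3 and N5-N7. As drawn, from left to right, this step is a loss of dinitrogen from a 2,5-disubstituted tetrazole to a nitrile imine.

The reactant, `C[c:4]1[n:3][n:7][n:5](-c2cccc(-c3ccccc3)c2)[n:6]1`, is built on a five-membered ring of one carbon and four nitrogen atoms. Going round that ring from the carbon, one meets C4, N3, N7, N5 and N6, and then C4 again. C4 is the one ring carbon and carries a methyl group. N5 carries the aryl group, a benzene ring with a phenyl ring at its meta position. N3, N7 and N6 carry no substituent. N7 stands between N3 and N5, and N6 stands between N5 and C4, so the two bonds that break lie on either side of the adjacent pair N3 and N7. With C4-N3 and N5-N7 cut, N3 and N7 leave the ring as one unit, the dinitrogen `[N:3]#[N:7]`, with N7-N3 drawn as a triple bond. No bond forms between atoms that were apart in the reactant. The three remaining ring atoms make up an open chain in which N6 stays attached to both C4 and N5. That chain is the nitrile imine `C[C:4]#[N+:6][N-:5]c1cccc(-c2ccccc2)c1`: C4-N6 is drawn as a triple bond, N6 bears a formal positive charge, and N5 bears a formal negative charge beside its aryl group. The methyl group stays on C4. The atoms of the methyl and aryl groups take part in none of the bond changes.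

Geometries from B3LYP-D3(BJ)/def2-SVP; on them electronic energies in the gas phase, barriers from the minimum at the reactant end of the path. Between B3LYP-D3(BJ)/def2-SVP and ωB97M-V/def2-TZVP this step's barrier moves by +7.5 kcal/mol: from 39.2 kcal/mol to 46.7 kcal/mol. Its class, 55 steps computed alike, has a median of +7.6 kcal/mol for that change, with eight of ten from +7.3 kcal/mol to +7.9 kcal/mol: this step lies inside that span. The barrier at B3LYP-D3(BJ)/def2-SVP with the class's median added came within 0.3 kcal/mol of the barrier at ωB97M-V/def2-TZVP in eight of ten or more of these steps: allow for as much on a next step of the class. For this step too the sum came within the allowance: 46.8 kcal/mol, 0.1 kcal/mol from its barrier at ωB97M-V/def2-TZVP; taken as it is, the barrier at B3LYP-D3(BJ)/def2-SVP misses that at ωB97M-V/def2-TZVP by 7.5 kcal/mol; this step is one of the 55 steps counted.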